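Each ketene carries two groups on the carbon next to its central carbon, as the drawing shows: `CC(Cl)=[C:6]=[O:4].CC[C:9](C)=[C:8]=O>>CC[C@@:9]1(C)/[C:6](=C(\C)Cl)[O:4][C:8]1=O`. The step drawn here, read from left to right, is a [2+2] cycloaddition of two ketenes to a 4-alkylidene beta-lactone (the diketene type).

In the ketene that holds C6 and O4, the carbon next to C6 bears a methyl group and a chlorine atom; C6 is the central carbon, with one double bond to that carbon and one to O4. In the ketene that holds C9 and C8, C9 is the substituted end and bears an ethyl group and a methyl group; C8 is the central carbon, with one double bond to C9 and one to an oxygen atom that carries no label. None of the four reacting atoms carries a hydrogen. The two ketenes engage different double bonds: the carbon-oxygen double bond C6-O4 in the chlorine-bearing ketene, the carbon-carbon double bond C9-C8 in the other. C9-C6 forms between the substituted end of one ketene and the central carbon of the other. C8-O4 forms between the central carbon of that same ketene and the oxygen of its partner. C6-O4 drops to a single bond, and C9-C8 drops to a single bond. The double bond from C6 to the chlorine-bearing carbon stays in place, as does the double bond from C8 to its unlabelled oxygen.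

New in the product is a four-membered lactone ring of C9, C6, O4 and C8. C9 is a quaternary carbon, C6 bears an exocyclic double bond, and C8 is the carbonyl carbon of the ring. The drawing specifies the configuration at C9 and the arrangement across the exocyclic double bond.

Counted from the separated molecules; in this class two molecules meet at the saddle point; all at B3LYP-D3(BJ)/def2-SVP in the gas phase, the geometries and harmonic frequencies too. Added here is the change in zero-point energy, the energy that a molecule's vibrations keep even at absolute zero. This reaction's barrier: 15.9 kcal/mol in electronic energy, 17.1 kcal/mol with zero-point energy; the correction is +1.2 kcal/mol. Four in five of 272 counted reactions of the class show a correction from +0.8 kcal/mol to +1.9 kcal/mol, median +1.3 kcal/mol. Among these reactions a correction of +1.3 kcal/mol brought the electronic barrier to the one with zero-point energy, within a margin of 0.6 kcal/mol, in at least four cases in five. This reaction's own sum, 17.2 kcal/mol, misses the computed 17.1 kcal/mol by 0.1 kcal/mol: inside the margin.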